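`O=C/[CH:9]=[CH:3]\[O:1][CH2:4][C:7]#[CH:6]`

C9-C6 is the bond to be made and O1-C4 the bond to be broken in `O=C/[CH:9]=[CH:3]\[O:1][CH2:4][C:7]#[CH:6]>>O=C[C@@H:9]([CH:6]=[C:7]=[CH2:4])[CH:3]=[O:1]`. The step drawn here, read from left to right, is a propargyl Claisen-type [3,3]-sigmatropic rearrangement to an allene. The reactant is an enol ether of an unsaturated aldehyde. O1 links C3 to the methylene carbon C4, and C4 carries the terminal alkyne C7-C6. C3 bears one hydrogen and is doubly bonded to C9, which bears one hydrogen and a formyl group; C6, the alkyne end, bears one hydrogen. In the product, C3-O1 rises to a double bond and C9-C3 drops to a single bond. C4-C7 rises to a double bond and C7-C6 drops to a double bond, giving an allene with a methylene end at C4. C9 now bears two formyl groups, one hydrogen and the allenyl group through C6. Geometries from B3LYP-D3(BJ)/def2-SVP; on them electronic energies in the gas phase, barriers from the reactant at its lowest located minimum. +3.9 kcal/mol: by so much this step's barrier moves from B3LYP-D3(BJ)/def2-SVP, 27.6 kcal/mol, to ωB97M-V/def2-TZVP, 31.5 kcal/mol. Over 195 steps of the class, computed alike, that change has a median of +4.5 kcal/mol; its middle eight tenths run from +3.9 kcal/mol to +5.7 kcal/mol: this step lies at the lower edge of that span. The barrier at ωB97M-V/def2-TZVP of a next step computed alike is estimated by its barrier at B3LYP-D3(BJ)/def2-SVP with the class's median added, give or take 1.2 kcal/mol: eight of ten or more of the counted steps lay inside. For this step the sum of 27.6 kcal/mol and the median is 32.1 kcal/mol; the barrier at ωB97M-V/def2-TZVP is 31.5 kcal/mol, 0.6 kcal/mol away, within the allowance; without the median the distance is 3.9 kcal/mol. This step is one of the 195 steps counted.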